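`CCO[C:9]1=[CH:4][C:7](=O)[C@H:5]1C#N`

As someone who makes molecules, I start with the drawing. The reactant is a small ring of four carbons. C9 carries the ethoxy group through its oxygen and is doubly bonded to C4, which carries one hydrogen. C7 is the carbonyl carbon of the ring. C5 sits between C7 and C9 and carries the cyano group and one hydrogen. So the ethoxy group stands on one alkene carbon, the cyano group stands on the ring carbon next to it, and that cyano-bearing carbon is tied directly to the carbonyl carbon.

The step as drawn is `CCO[C:9]1=[CH:4][C:7](=O)[C@H:5]1C#N>>CCO/[C:9]([CH:4]=[C:7]=O)=[CH:5]\C#N`.

As drawn, from left to right, this step is an electrocyclic ring opening of a cyclobutenone to a vinylketene.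

Reading across the arrow, C7-C5 breaks and the ring is gone. C7-C4 rises to a double bond, C9-C5 rises to a double bond, and C4-C9 drops to a single bond. The carbonyl oxygen stays on C7, the ethoxy group on C9 and the cyano group on C5.

That much comes from the drawing. How high is the barrier for this step? Where does the open chain lie against the ring? And how far does each number move when other levels are applied to these structures?

The saddle point and the minima on both sides were optimised in the gas phase at B3LYP-D3(BJ)/def2-SVP, and every other level here is a single point on those structures. Barriers are counted from the minimum at the reactant end of the path; unless something else is named they are given in electronic energy, in the gas phase, at B3LYP-D3(BJ)/def2-SVP. For this step the calculation finds a barrier in electronic energy above the minimum at the reactant end of the path at B3LYP-D3(BJ)/def2-SVP in the gas phase that comes to 14.1 kcal/mol. Between ring and open chain it has a reaction energy of -3.3 kcal/mol in electronic energy between the minima at the two ends of the path at B3LYP-D3(BJ)/def2-SVP in the gas phase.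

The first change swaps the basis set and leaves out the dispersion term. That single point has a barrier in electronic energy above the minimum at the reactant end of the path at B3LYP/6-31G(d)//B3LYP-D3(BJ)/def2-SVP in the gas phase that comes to 14.8 kcal/mol. For the two ends it has a reaction energy of -1.8 kcal/mol in electronic energy between the minima at the two ends of the path at B3LYP/6-31G(d)//B3LYP-D3(BJ)/def2-SVP in the gas phase. In electronic energy in the gas phase, the change from B3LYP-D3(BJ)/def2-SVP to B3LYP/6-31G(d)//B3LYP-D3(BJ)/def2-SVP moves the barrier, counted from the minimum at the reactant end of the path, by 0.7 kcal/mol, which counts as about the same.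

Now the dispersion term goes back on, with the basis set left as it was in that last single point. This calculation has a barrier in electronic energy above the minimum at the reactant end of the path at B3LYP-D3(BJ)/6-31G(d)//B3LYP-D3(BJ)/def2-SVP in the gas phase that comes to 14.3 kcal/mol. The two ends come with a reaction energy of -2.2 kcal/mol in electronic energy between the minima at the two ends of the path at B3LYP-D3(BJ)/6-31G(d)//B3LYP-D3(BJ)/def2-SVP in the gas phase. In electronic energy in the gas phase, the change from B3LYP-D3(BJ)/def2-SVP to B3LYP-D3(BJ)/6-31G(d)//B3LYP-D3(BJ)/def2-SVP moves the barrier, counted from the minimum at the reactant end of the path, by 0.2 kcal/mol, which counts as about the same.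

Next the basis set returns to that of the optimisation, and a different functional comes in. This single point has a barrier in electronic energy above the minimum at the reactant end of the path at PBE0-D3(BJ)/def2-SVP//B3LYP-D3(BJ)/def2-SVP in the gas phase that comes to 17.1 kcal/mol. Ring and open chain stand at a reaction energy of 1.5 kcal/mol in electronic energy between the minima at the two ends of the path at PBE0-D3(BJ)/def2-SVP//B3LYP-D3(BJ)/def2-SVP in the gas phase. In electronic energy in the gas phase, the change from B3LYP-D3(BJ)/def2-SVP to PBE0-D3(BJ)/def2-SVP//B3LYP-D3(BJ)/def2-SVP raises the barrier, counted from the minimum at the reactant end of the path, by 3.0 kcal/mol.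

One further functional remains, on that same basis set. Here the step has a barrier in electronic energy above the minimum at the reactant end of the path at ωB97X-D/def2-SVP//B3LYP-D3(BJ)/def2-SVP in the gas phase that comes to 19.6 kcal/mol. The two ends come with a reaction energy of 1.3 kcal/mol in electronic energy between the minima at the two ends of the path at ωB97X-D/def2-SVP//B3LYP-D3(BJ)/def2-SVP in the gas phase. In electronic energy in the gas phase, the change from B3LYP-D3(BJ)/def2-SVP to ωB97X-D/def2-SVP//B3LYP-D3(BJ)/def2-SVP raises the barrier, counted from the minimum at the reactant end of the path, by 5.5 kcal/mol.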